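`C[N:8]=[N+:7]=[N-:3].CCC[C:2]#[C:5]C`

Five atoms make the ring in which the bonds change: N8, N7 and N3 of the azide, C2 and C5 of the alkyne. Nothing is taken on trust here, and the drawing comes ahead of every claim: `C[N:8]=[N+:7]=[N-:3].CCC[C:2]#[C:5]C>>CCC[c:2]1[n:3][n:7][n:8](C)[c:5]1C`. The step drawn here, read from left to right, is a 1,3-dipolar cycloaddition of an azide to an alkyne.

Read the structures atom by atom. N8 carries a methyl group and is joined to N7, which bears the formal positive charge; N3, at the other end of the chain, bears the formal negative charge. On the other partner, C2 carries a propyl chain and C5 a methyl group, and a triple bond joins C2 to C5. In the product the chain of N8, N7 and N3 is closed onto C2 and C5, and each of these atoms keeps its substituent. Two bonds form, N8-C5 and N3-C2. Check the pairing against the labels: N8, the nitrogen with the methyl group, meets C5, the carbon with the methyl group; N3, the terminal nitrogen, meets C2, the carbon with the propyl chain.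

The drawing settles the connectivity alone. Distances and energies must come from the calculation, and its terms need stating. Unless something else is named, barriers are counted from the complex of the two partners and given in electronic energy, in the gas phase, at B3LYP-D3(BJ)/def2-SVP. Bond orders are Wiberg bond orders in the IAO basis.

How far apart do N8 and C5 stand, and N3 and C2, at a point on the climb? 26% of the way along the stretch of the path in which the bonds change, the electronic energy at B3LYP-D3(BJ)/def2-SVP in the gas phase lies 21.3 kcal/mol above the complex of the two partners; N8-C5 measures 2.28 Å (bond order 0.21), N3-C2 measures 2.18 Å (0.26).

Where, then, does the transition state lie? The transition state lies at 30% of the stretch of the path in which the bonds change.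

How high is that summit? The climb to it comes out as a barrier of 21.4 kcal/mol above the complex of the two partners, in electronic energy at B3LYP-D3(BJ)/def2-SVP in the gas phase. Recomputed on the same geometry, the climb stands at a barrier of 25.8 kcal/mol above the complex of the two partners, in electronic energy at ωB97M-V/def2-TZVP//B3LYP-D3(BJ)/def2-SVP in the gas phase.

Judged by the bond orders of N8-C5 and N3-C2, how far has the transition state come? At the transition state the two forming bonds stand, on average, at 21% of their change in bond order; under 40% counts as early and over 60% as late, so it is early; the per cent of the stretch measures something else, the place on the way. Along the path the bonds change in one stage.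

What do N8-C5 and N3-C2 measure once the summit lies behind? 76% of the way along the stretch of the path in which the bonds change, the electronic energy at B3LYP-D3(BJ)/def2-SVP in the gas phase lies 15.1 kcal/mol below the complex of the two partners; N8-C5 measures 1.77 Å (bond order 0.86), N3-C2 measures 1.55 Å (1.03).

At 76% of that stretch the path is not yet at its end: the energy there lies 52.7 kcal/mol above the minimum at the product end of the path. The calculation gives a reaction energy that comes to -67.8 kcal/mol between the minima at the two ends of the path, in electronic energy at B3LYP-D3(BJ)/def2-SVP in the gas phase.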